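Exam question: follow the reaction `[H]/[N:1]=[CH:2]/[CH:6]1C(O)N[C:4]1=O>>O=[C:4]1NC(O)[CH:6]=[CH:2][NH:1]1` along its path from the reactant end to the product end, and say how high its barrier is.

The bonds change in a ring of four atoms: N1, C2, C6 and C4. Going round it, N1 is joined to C2, C2 to C6 and C6 to C4, and the bond that closes the ring is N1-C4. In the reactant `[H]/[N:1]=[CH:2]/[CH:6]1C(O)N[C:4]1=O`, N1 carries a hydrogen and is doubly bonded to C2, and C2 is joined to C6. The four-membered ring of the reactant runs from C6 to C4, which bears the carbonyl oxygen, on to a ring nitrogen, then to a carbon with a hydroxyl group, and back to C6. In the product `O=[C:4]1NC(O)[CH:6]=[CH:2][NH:1]1`, that ring has given way to a six-membered one: C4 is bonded to N1 and to the same ring nitrogen, C2 and C6 are doubly bonded, and N1 carries its hydrogen. N1-C4 forms and C4-C6 breaks. C2-C6 rises to a double bond, and N1-C2 drops to a single bond. C4 is the atom that changes partner, from C6 to N1.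

Throughout, energies are given in electronic energy at B3LYP-D3(BJ)/def2-SVP in the gas phase, unless something else is named, and a barrier is counted from the minimum at the reactant end of the path. For the bonds, the charges are IAO charges and the bond orders are of Wiberg's kind, in the IAO basis.

The atoms to watch are C4 and its two partners, C6 and N1. 4% into the stretch of the path in which the bonds change, the electronic energy at B3LYP-D3(BJ)/def2-SVP in the gas phase stands at 21.7 kcal/mol above the minimum at the reactant end of the path; N1-C4 is 2.33 Å long (bond order 0.06), C4-C6 is 1.75 Å long (0.79).

Where does the transition state lie? The transition state lies at 42% of the stretch of the path in which the bonds change. What do N1-C4 and C4-C6 look like there? 42% into the stretch of the path in which the bonds change, the electronic energy at B3LYP-D3(BJ)/def2-SVP in the gas phase stands at 48.0 kcal/mol above the minimum at the reactant end of the path; N1-C4 is 1.96 Å long (bond order 0.40), C4-C6 is 2.16 Å long (0.37). The climb to it comes out as a barrier of 48.0 kcal/mol in electronic energy above the minimum at the reactant end of the path at B3LYP-D3(BJ)/def2-SVP in the gas phase. Beside it stands a barrier of 51.9 kcal/mol in electronic energy above the minimum at the reactant end of the path at ωB97M-V/def2-TZVP//B3LYP-D3(BJ)/def2-SVP in the gas phase. How far have N1-C4 and C4-C6 come at the transition state? The two forming and breaking bonds have made 47% of their change in bond order at the transition state, on average: by that measure (under 40% early, over 60% late) it is central; where it lies on the way, in per cent of the stretch, is another measure. Along the path the bonds change in one stage.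

Return now to C4, with N1 on one side and C6 on the other. 74% into the stretch of the path in which the bonds change, the electronic energy at B3LYP-D3(BJ)/def2-SVP in the gas phase stands at 17.0 kcal/mol above the minimum at the reactant end of the path; N1-C4 is 1.60 Å long (bond order 0.83), C4-C6 is 2.42 Å long (0.02). The point at 74% of that stretch is not the path's end: its energy stands 49.4 kcal/mol above the minimum at the product end of the path. The calculation gives a reaction energy of -32.4 kcal/mol in electronic energy between the minima at the two ends of the path at B3LYP-D3(BJ)/def2-SVP in the gas phase.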